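`CC(C)C[C:10]1=[C:2](C)[CH2:6][CH:11]=[CH:9][CH2:3]1>>CC(C)C[c:10]1[c:2](C)[cH:6][cH:11][cH:9][cH:3]1.[H][H]`

`C[Si](C)(C)O[C:10]1=[C:2](C)[CH2:6][CH:11]=[CH:9][CH2:3]1>>C[Si](C)(C)O[c:10]1[c:2](C)[cH:6][cH:11][cH:9][cH:3]1.[H][H]`

Read from left to right, both reactions drawn here are of one class: each is a loss of dihydrogen from a cyclohexa-1,4-diene to an arene.

Same in both the isobutyl member and the trimethylsiloxy member: the reactant is a six-membered carbon ring with two double bonds and two methylene carbons between them. By label, one double bond joins C10 and C2, the other joins C11 and C9, and C3 and C6 are the methylene carbons. C2 carries a methyl group in each. The bond changes as drawn are shared too: C3-H3 breaks, C6-H6 breaks, and H3-H6 forms, so two hydrogens leave the ring as one molecule.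

Now the one difference, the group on C10. In the isobutyl member it is an isobutyl group, attached through its methylene carbon. In the trimethylsiloxy member it is a trimethylsiloxy group, attached through oxygen, and that oxygen carries a silicon with three methyl groups. C10 itself is in none of the three drawn bond changes. It is bonded directly to C3, so the group sits next to an atom that loses a hydrogen; C6 is reached from C10 through C2. The products are dihydrogen and, for each member, a benzene ring whose C3, C6, C9 and C11 each hold one hydrogen, with the methyl group on C2 and the changed group on C10, neighbouring ring atoms.

For either member a barrier is the height above the reactant at its lowest located minimum; the level B3LYP-D3(BJ)/def2-SVP and the gas phase hold for every barrier here; at 1.0 kcal/mol or less a gap counts as too close to call; the geometries come from B3LYP-D3(BJ)/def2-SVP for both kinds of energy, the harmonic frequencies from the same level; 298.15 K and 1 atm, ideal gas, are the conditions of the free energies.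

The isobutyl member's barrier stands at 45.3 kcal/mol and the trimethylsiloxy member's at 47.5 kcal/mol in electronic energy; between the two lies a gap of 2.2 kcal/mol, the isobutyl member being the lower.

In free energy one finds a barrier of 40.8 kcal/mol for the isobutyl member and of 44.0 kcal/mol for the trimethylsiloxy member; the isobutyl member's is the lower by 3.2 kcal/mol.

The barriers move by -4.5 kcal/mol for the isobutyl member and by -3.5 kcal/mol for the trimethylsiloxy member between electronic energy and free energy; taken as the trimethylsiloxy member's barrier less the isobutyl member's, the gap is +2.2 kcal/mol in electronic energy and +3.2 kcal/mol in free energy, a move of 1.0 kcal/mol.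

Across 107 counted pairs of 71 reactions in this class, the sizes of the moves have these medians: 4.0 kcal/mol for a barrier, 0.2 kcal/mol for a gap; for eight of ten gaps the move is 0.7 kcal/mol or less; counted over the 45 pairs whose gap is called in electronic energy: the same order in free energy in 43, the other order in none, too close to call in 2; this pair is one of those counted.

For a further pair of this class, take the gap in electronic energy as the estimate of the gap in free energy, usually to within 0.7 kcal/mol; against a gap's 0.2 kcal/mol, a barrier's own median move is 4.0 kcal/mol: twice as much or more; these numbers are on the change of the kind of energy alone, not on how true the harmonic treatment is.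

Here the gap moves by 1.0 kcal/mol and so lies beyond the 0.7 kcal/mol that eight of ten keep; the order of the two holds, with the isobutyl member the lower in electronic energy as in free energy.

How often such an estimate holds was counted on some computed cases of the class; for further cases it may hold less often.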